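Bonds to make and break in `C[C@@H:4]([C:3](C1CC1)=[O:9])[Si:7](C)(C)C>>C/[CH:4]=[C:3](\C1CC1)[O:9][Si:7](C)(C)C`: Si7-O9 forms, Si7-C4 breaks. As drawn, from left to right, this step is a 1,3-shift of a silyl group from carbon to oxygen.

Note to self, start with the reactant, `C[C@@H:4]([C:3](=[O:9])C1CC1)[Si:7](C)(C)C`. It is a neutral ketone: C3 is the carbonyl carbon and O9 the carbonyl oxygen. C3 has three partners: O9 through the double bond, C4, and a cyclopropyl group. That ring has three carbons as drawn and hangs on C3 by one of them; none of its bonds changes in this step. C4 sits next to the carbonyl and bears four different things: C3, a methyl group, one hydrogen and Si7. The drawing gives it a defined configuration, so C4 is a stereocentre. Si7 is the silicon of a trimethylsilyl group, with three methyl groups plus C4 as its four partners. O9 has C3 as its one neighbour.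

Two further bonds change in the same step: C4-C3 rises to a double bond and C3-O9 drops to a single bond. No hydrogen changes place, no formal charge appears on either side, and the two structures are isomers.

The product, `C/[CH:4]=[C:3](/[O:9][Si:7](C)(C)C)C1CC1`, is a silyl enol ether. New in it are the double bond between C4 and C3 and the link from O9 to Si7, so O9 now bridges C3 and the silicon. C4 now bears the methyl group, its hydrogen and C3, and is a stereocentre no longer. The double bond is drawn with a defined geometry, with the methyl group on C4 and the cyclopropyl group on C3 on the same side.

Geometries from B3LYP-D3(BJ)/def2-SVP; on them electronic energies in the gas phase, barriers from the reactant at its lowest located minimum. At B3LYP-D3(BJ)/def2-SVP this step's barrier is 32.2 kcal/mol, at ωB97M-V/def2-TZVP 28.9 kcal/mol: a move by -3.3 kcal/mol. Its class, 118 steps computed alike, has a median of -3.5 kcal/mol for that change, with eight of ten from -4.1 kcal/mol to -2.7 kcal/mol: this step lies inside that span. For a next step of this class computed alike: add the class's median to the barrier at B3LYP-D3(BJ)/def2-SVP and allow for 0.8 kcal/mol: in eight of ten or more of these steps the sum lay that near the barrier at ωB97M-V/def2-TZVP. For this step too the sum came within the allowance: 28.7 kcal/mol, 0.2 kcal/mol from its barrier at ωB97M-V/def2-TZVP; taken as it is, the barrier at B3LYP-D3(BJ)/def2-SVP misses that at ωB97M-V/def2-TZVP by 3.3 kcal/mol; this step is itself among the 118 steps counted.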